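An aldehyde group and a carbon bearing a hydroxyl group sit in the same molecule here: `CC(C)(O[CH2:3]O)[CH:9]=[O:1]>>CC1(C)O[CH:3](O)[CH:9]1[OH:1]`. Its class: steps of two public data sets, computed anew, in which bonds between the same elements form, break and change their order in the same pattern.

Start with the left side. C9 is the aldehyde carbon, double-bonded to O1 and carrying one hydrogen. Its neighbour is a carbon that holds two methyl groups and an ether oxygen and has no hydrogen of its own. The ether oxygen leads on to C3, a methylene carbon that also bears a hydroxyl group. With an ether oxygen and a hydroxyl oxygen on one carbon, this end of the molecule is a hemiacetal. C3 carries two hydrogens, and one of them is H3. In the reactant, C3 and C9 are linked through a chain of two atoms, the dimethyl carbon and the ether oxygen. The molecule is neutral, and it reacts on its own, with no partner.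

Now the changes, all in the same step. The C3-C9 bond forms. The C3-H3 bond breaks, and the O1-H3 bond forms. C9-O1 drops to a single bond. Mind which hydrogen moves: it is H3 on C3, and the hydroxyl hydrogen on C3 stays on its oxygen. At the saddle point the reacting atoms form a ring of four atoms.

The product is an oxetane, with a four-membered ring made up of C3, C9, the dimethyl carbon and the ether oxygen. C3 now bears a hydroxyl group and one hydrogen; C9 bears one hydrogen and a new hydroxyl group, made of O1 and the former H3.

Both barriers are electronic energies in the gas phase, counted from the minimum at the reactant end of the path, on geometries from B3LYP-D3(BJ)/def2-SVP. At B3LYP/def2-SVP this step's barrier is 82.3 kcal/mol, at B3LYP-D3(BJ)/def2-SVP 81.9 kcal/mol: a move by -0.4 kcal/mol. In its class, 95 steps computed alike, the same change comes to -0.5 kcal/mol in the median and to between -1.4 kcal/mol and 0.0 kcal/mol in eight of ten: this step lies inside that span. A small median move, -0.5 kcal/mol: what counts on a next step of this class computed alike is the allowance, 0.9 kcal/mol around the barrier at B3LYP/def2-SVP with the median added: it held in eight of ten or more of these steps. On this step itself 82.3 kcal/mol with the median added gives 81.8 kcal/mol, 0.1 kcal/mol from the 81.9 kcal/mol at B3LYP-D3(BJ)/def2-SVP: within that allowance; without the median added the miss is 0.4 kcal/mol; this step is one of the 95 steps counted.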